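The bonds to be made and broken stand in `c1cc([C:7]#[CH:3])co1.C[S:8][OH:2]>>C[S@@:8]([C:7](c1ccoc1)=[CH2:3])=[O:2]`: C3-H2 forms, C7-S8 forms and O2-H2 breaks. The step drawn here, read from left to right, is a syn addition of a sulfenic acid to an alkyne over five centres, giving the vinyl sulfoxide. In the alkyne, C3 is the terminal carbon and carries one hydrogen, while C7 is bonded to a carbon of a furan, a five-membered ring with one oxygen; that ring carbon is not adjacent to the ring oxygen. The sulfenic acid is methanesulfenic acid, in which S8 bears a methyl group and O2, and O2 bears H2. H2 passes from O2 to C3, and S8 attaches at C7, the internal alkyne carbon. C3-C7 is drawn triple in the alkyne and double in the product. The sulfur-oxygen bond is drawn single in the acid and double in the sulfoxide. In the product, C3 is a methylene end with the former H2 as one of its two hydrogens, and C7 carries the furan ring, S8 and C3. S8 is a stereocentre, bonded to the methyl carbon, O2 and C7, and is drawn in one configuration. One level serves throughout, B3LYP-D3(BJ)/def2-SVP, and the energies are electronic; a barrier is counted from the separated molecules; a solvent model enters by single points alone, on the geometries optimised in the gas phase. This step's barrier stands at 6.5 kcal/mol in the gas phase and at 8.3 kcal/mol in a conductor-like polarizable continuum model of toluene; that makes a shift of +1.8 kcal/mol. Among the steps counted for the class, 338 in all, the shifts centre on a median of +1.8 kcal/mol, with eight of ten inside +1.4 kcal/mol to +2.1 kcal/mol; this step is one of the counted; it lies within that span. Should a further step of the class come up, its barrier in the gas phase plus 1.8 kcal/mol stands for the one in the conductor-like model of toluene, in most cases within 0.4 kcal/mol, the span's greatest distance from the median; the margin tells how well the one medium's barrier can stand in for the other's, nothing on the continuum model's accuracy. Put to this step, the rule gives 6.5 kcal/mol plus 1.8 kcal/mol, or 8.3 kcal/mol: to the tenth the barrier computed in the conductor-like model of toluene; without the 1.8 kcal/mol of the rule the gap is 1.8 kcal/mol.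

How often such an estimate holds was counted on some computed cases of the class; for further cases it may hold less often.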